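`OC[C:5]#[N:6].C[CH:3]=O`

Four atoms make up the ring in which the bonds change at the saddle point: C3, N6, C5 and H3. The two molecules that meet are the aldehyde `C[CH:3]=O` and the nitrile `OC[C:5]#[N:6]`, and what comes out is `C[C:3](=O)/[N:6]=[CH:5]/CO`. Reading the drawn structures, H3 starts on the carbonyl carbon C3 and ends on the nitrile carbon C5. The bond C3-H3 breaks, and C5-H3 forms. The nitrogen takes the vacated place on the carbonyl carbon, where C3-N6 forms. The triple bond C5-N6 drops to a double bond. The methyl group and the carbonyl oxygen stay on C3, and the hydroxymethyl group stays on C5.

For somebody who wants to quote a barrier for this step, the open points are practical ones. How high is the climb to this four-atom ring? What does each of the other levels give when it is applied to the same optimised structures? By how much does each one differ from the level at which the geometries were found?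

A word on bookkeeping comes before any energy: barriers are counted from the separated molecules; unless something else is named they are given in electronic energy, in the gas phase, at B3LYP-D3(BJ)/def2-SVP. For the climb itself the calculation gives a barrier of 54.8 kcal/mol in electronic energy above the separated molecules at B3LYP-D3(BJ)/def2-SVP in the gas phase. The second level on these structures yields a barrier of 58.9 kcal/mol in electronic energy above the separated molecules at B3LYP/def2-SVP//B3LYP-D3(BJ)/def2-SVP in the gas phase. The third level on these structures returns a barrier of 60.3 kcal/mol in electronic energy above the separated molecules at M06-2X/def2-TZVP//B3LYP-D3(BJ)/def2-SVP in the gas phase.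

Now the differences against the geometry's own level, in the same order. For the one, in electronic energy in the gas phase, the change from B3LYP-D3(BJ)/def2-SVP to B3LYP/def2-SVP//B3LYP-D3(BJ)/def2-SVP raises the barrier, counted from the separated molecules, by 4.1 kcal/mol. For the other, in electronic energy in the gas phase, the change from B3LYP-D3(BJ)/def2-SVP to M06-2X/def2-TZVP//B3LYP-D3(BJ)/def2-SVP raises the barrier, counted from the separated molecules, by 5.5 kcal/mol.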